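In `CC(C)(C)[C:6]1=[CH:1][C@H:4]2[C:11](=O)[O:3][C@@H:5]1[C:2](C(F)(F)F)=[CH:8]2>>O=[C:11]=[O:3].CC(C)(C)[c:6]1[cH:5][c:2](C(F)(F)F)[cH:8][cH:4][cH:1]1` a tert-butyl group stands on C6 and a trifluoromethyl group on C2, and both of these carbons are bonded to C5, a reacting atom. The step drawn here, read from left to right, is a retro-Diels-Alder loss of carbon dioxide from the bicyclic adduct of a 2-pyrone and an alkyne.

What is the molecule on the left? The reactant `CC(C)(C)[C:6]1=[CH:1][C@@H:4]2[CH:8]=[C:2](C(F)(F)F)[C@H:5]1[O:3][C:11]2=O` is bicyclic, with C4 and C5 as its bridgeheads. Three bridges of two atoms each join them: C1 and C6, linked by a double bond; C8 and C2, also linked by a double bond; and C11 and O3, the ester group, in which C11 carries the carbonyl oxygen.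

What stands at the reacting atoms? C4 carries one hydrogen and is bonded to C1, C8 and C11. C5 carries one hydrogen and is bonded to C6, C2 and O3.

What stands on the right? There are two molecules. One is carbon dioxide, `O=[C:11]=[O:3]`, made up of C11, O3 and the carbonyl oxygen. The other is `CC(C)(C)[c:6]1[cH:1][cH:4][cH:8][c:2](C(F)(F)F)[cH:5]1`, a benzene ring of C6, C5, C2, C8, C4 and C1, whose two substituents stand meta to each other.

Which bonds are gone, and which are new? Two bonds break: C4-C11 and C5-O3. The product side holds no bond between atoms that are unbonded in the reactant. O3-C11 rises to a double bond in carbon dioxide. C4-C8, C4-C1, C2-C5 and C5-C6, single on the left, gain double-bond character in the benzene ring. C8-C2 and C1-C6, double on the left, are ring bonds of that benzene ring on the right.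

Reaction energies are differences between the separate, relaxed molecules of the two sides; one set of geometries, optimised at B3LYP-D3(BJ)/def2-SVP, serves both levels; electronic energies in the gas phase are used throughout. This step's reaction energy reads -50.1 kcal/mol at B3LYP/def2-SVP and -43.9 kcal/mol at B3LYP-D3(BJ)/def2-SVP, a shift of +6.2 kcal/mol. Among the 367 steps counted for this class, the shift has a median of +5.7 kcal/mol, eight of ten from +5.4 kcal/mol to +6.4 kcal/mol; among those counted, this step lies inside that span. Given a further step of the class, its reaction energy at B3LYP/def2-SVP plus 5.7 kcal/mol stands for the one at B3LYP-D3(BJ)/def2-SVP, usually to within 0.7 kcal/mol (how far that span reaches from its median); it is the shift's spread that the margin measures: how near either level comes to the true value is another matter. On this step: -50.1 kcal/mol plus 5.7 kcal/mol gives -44.4 kcal/mol; the calculation at B3LYP-D3(BJ)/def2-SVP has -43.9 kcal/mol, a gap of 0.5 kcal/mol, inside the margin.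

How often such an estimate holds was counted on some computed cases of the class; for further cases it may hold less often.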